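`C[Si](C)(C)C[C@@H:3]1[CH2:7][CH:6]=[N:5]1`

On C3 of the ring in `C[Si](C)(C)C[C@@H:3]1[CH2:7][CH:6]=[N:5]1>>C[Si](C)(C)C/[CH:3]=[N:5]\[CH:6]=[CH2:7]` sits a trimethylsilylmethyl group beside one hydrogen, and the silicon atom stands one carbon away from C3. The neighbours of C3 in the ring are C7, a methylene carbon, and N5, which bears no substituent. C6 carries one hydrogen and a double bond to N5. The ring as drawn has four atoms.

Which bonds have to change? C7-C3 breaks. C7-C6 rises to a double bond, N5-C3 rises to a double bond, and C6-N5 drops to a single bond. In the product a chain runs from C3 through N5 and C6 to C7, a methylene end, and the trimethylsilylmethyl group stays on C3. The step drawn here, read from left to right, is a four-electron ring opening of a 1-azetine.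

Two things stay open from the drawing alone. How far has C7-C3 opened at the saddle point, and have the three other bonds moved with it? Bond orders are Wiberg bond orders in the IAO basis and charges are IAO charges, at B3LYP-D3(BJ)/def2-SVP.

Start with the distance across the breaking ring bond. The calculation finds a C7-C3 distance of 1.57 Å at the reactant end of the path and a C7-C3 distance of 2.17 Å at the transition state. C7-C3 stands at 46% of its change in bond order. The three other bonds appear as C7-C6 with a bond order of 1.35, N5-C3 with a bond order of 1.31 and C6-N5 with a bond order of 1.59.

Where does this point lie between reactant and product? The saddle point is central, and the path runs in one stage.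

Which end of the opening bond takes up charge on the way to the saddle point? The computed structures have a charge of -0.29 e on C7 at the reactant end of the path and a charge of -0.38 e on C7 at the transition state. The other end of the bond shows a charge of 0.03 e on C3 at the reactant end of the path and a charge of 0.08 e on C3 at the transition state.

The energy comes last: how high is the climb, and where does the step end? The level is ωB97M-V/def2-TZVP//B3LYP-D3(BJ)/def2-SVP in the gas phase and the energies are given in free energy (harmonic, 1 atm), unless something else is named; a barrier is counted from the minimum at the reactant end of the path. The climb comes out as a barrier of 38.8 kcal/mol in free energy (harmonic, 1 atm) above the minimum at the reactant end of the path at ωB97M-V/def2-TZVP//B3LYP-D3(BJ)/def2-SVP in the gas phase. For the finished step there is a reaction energy of -6.3 kcal/mol in free energy (harmonic, 1 atm) between the minima at the two ends of the path at ωB97M-V/def2-TZVP//B3LYP-D3(BJ)/def2-SVP in the gas phase.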